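Student: Can you walk me through `c1cc(-[c:9]2nc[cH:1][n:3][n:5]2)co1.Fc1ccccc1[C:6]#[CH:7]>>Fc1ccccc1-[c:6]1[cH:1]cn[c:9](-c2ccoc2)[cH:7]1.[N:5]#[N:3]`?

Tutor: Two bonds form, C1-C6 and C9-C7, and two break, C1-N3 and N5-C9. Begin with the first molecule, `c1cc(-[c:9]2nc[cH:1][n:3][n:5]2)co1`. It has a six-membered ring with three nitrogens, and a furan ring hangs on that ring. C9 carries the furan ring and is bonded to N5; N5 is bonded to N3, and N3 to C1. C1 carries a hydrogen. The second molecule, `Fc1ccccc1[C:6]#[CH:7]`, is a terminal alkyne: C6 carries the fluorophenyl ring, and C7 carries a hydrogen. So C6 ends up bonded to C1 and C7 to C9, and N3 and N5 leave as `N#N`. The other product, `Fc1ccccc1-[c:6]1[cH:1]cn[c:9](-c2ccoc2)[cH:7]1`, has a six-membered ring with one nitrogen, and it carries both the furan ring and the fluorophenyl ring.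

As drawn, from left to right, this step is a Diels-Alder reaction of a triazine or pyridazine with an alkyne in which dinitrogen leaves in the same kinetic step. From the saddle point the path followed at this level leads down to the aromatic ring and dinitrogen and passes the bicyclic adduct's geometry without stopping at a minimum.

Now for the numbers. Two conventions come first. For the energies, unless something else is named, an energy here is an electronic energy at B3LYP-D3(BJ)/def2-SVP in the gas phase and a barrier is counted from the complex of the two partners. For the bonds, by bond order is meant the Wiberg bond order in the IAO basis.

You will want to place the summit of the path. Where does the transition state lie? 16% of the stretch of the path in which the bonds change lies before the transition state. How high is the climb to it? The calculation gives a 29.8 kcal/mol barrier at B3LYP-D3(BJ)/def2-SVP in the gas phase, in electronic energy, above the complex of the two partners. Beside that stands a 30.1 kcal/mol barrier at ωB97M-V/def2-TZVP//B3LYP-D3(BJ)/def2-SVP in the gas phase, in electronic energy, above the complex of the two partners.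

Each of the four changing bonds ends on C1 or on C9. Take those two atoms. Once 16% of the stretch of the path in which the bonds change lies behind, the electronic energy at B3LYP-D3(BJ)/def2-SVP in the gas phase has come to 29.8 kcal/mol above the complex of the two partners; C1-C6 measures 2.16 Å (bond order 0.35), C9-C7 measures 2.10 Å (0.39), C1-N3 measures 1.38 Å (1.25), N5-C9 measures 1.40 Å (1.17). How far have those four bonds come at the transition state? The four forming and breaking bonds have made 22% of their change in bond order at the transition state, on average: by that measure (under 40% early, over 60% late) it is early; where it lies on the way, in per cent of the stretch, is another measure.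

Do C1-C6 and C9-C7 change together or one after the other? Along the path C9-C7 and C1-C6 change together. And how do the two breaking bonds stand against C1-C6? Along the path C1-N3 lags behind C1-C6, and along the path N5-C9 lags behind C1-C6. As for the shape of the energy profile, the path runs in two stages through a single transition state, with no minimum between them.

Now go back to C1-N3 and N5-C9, the two bonds that break, at a point beyond the saddle point. Once 75% of the stretch of the path in which the bonds change lies behind, the electronic energy at B3LYP-D3(BJ)/def2-SVP in the gas phase has come to 17.2 kcal/mol below the complex of the two partners; C1-C6 measures 1.47 Å (bond order 1.10), C9-C7 measures 1.47 Å (1.11), C1-N3 measures 1.78 Å (0.57), N5-C9 measures 1.85 Å (0.50). The path goes on beyond the point at 75% of that stretch: the energy there is still 74.0 kcal/mol above the minimum at the product end of the path. For the step the calculation finds a reaction energy of -91.2 kcal/mol at B3LYP-D3(BJ)/def2-SVP in the gas phase, in electronic energy, between the minima at the two ends of the path.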